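The bonds at stake in `CO[Si:8]OC.CC[SiH3:5]>>CC[SiH2:5][SiH:8](OC)OC` are three: Si8-Si5 forms, Si8-H5 forms and Si5-H5 breaks. H5 starts on Si5, which also carries the ethyl group, and it ends on Si8, while Si5 and Si8 end up bonded to each other. As drawn, from left to right, this step is an insertion of a silylene into the Si-H bond of a hydrosilane. The silylene in this step bears two groups bonded through oxygen on its silicon.

A sceptic wants several things settled before quoting anything. How high does this saddle point stand? Above what, exactly: which zero, which kind of energy, which level, which medium? Is it one number at all, or does the answer move when the level changes and the structures stay put? And where does the path arrive once the barrier is passed?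

The terms come ahead of any figure. Here, unless something else is named, barriers are counted from the separated molecules and given in electronic energy, in the gas phase, at ωB97M-V/def2-TZVP//B3LYP-D3(BJ)/def2-SVP. With those terms fixed, the calculation arrives at a 23.3 kcal/mol barrier in electronic energy above the separated molecules at ωB97M-V/def2-TZVP//B3LYP-D3(BJ)/def2-SVP in the gas phase.

That figure belongs to one level. What happens to it when the level alone is exchanged? One set of structures, the saddle point and the minima on both sides as optimised at B3LYP-D3(BJ)/def2-SVP, gives a barrier in electronic energy above the separated molecules in the gas phase of 23.8 kcal/mol at B3LYP-D3(BJ)/def2-SVP, 29.8 kcal/mol at B3LYP/6-31G(d), 16.5 kcal/mol at PBE0-D3(BJ)/def2-TZVP, 21.8 kcal/mol at ωB97X-D/def2-TZVP and 23.3 kcal/mol at ωB97M-V/def2-TZVP. What does each exchange amount to, measured from the level at which the structures were optimised? Take the shifts one at a time. For the first, in electronic energy in the gas phase, the change from B3LYP-D3(BJ)/def2-SVP to B3LYP/6-31G(d)//B3LYP-D3(BJ)/def2-SVP raises the barrier, counted from the separated molecules, by 6.0 kcal/mol. For the next, in electronic energy in the gas phase, the change from B3LYP-D3(BJ)/def2-SVP to PBE0-D3(BJ)/def2-TZVP//B3LYP-D3(BJ)/def2-SVP lowers the barrier, counted from the separated molecules, by 7.3 kcal/mol. For the third, in electronic energy in the gas phase, the change from B3LYP-D3(BJ)/def2-SVP to ωB97X-D/def2-TZVP//B3LYP-D3(BJ)/def2-SVP lowers the barrier, counted from the separated molecules, by 2.0 kcal/mol.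

That leaves the other end of the path, the minimum in which Si8 holds both Si5 and the former H5. How does that minimum stand against the one at the start of the path? The path has a reaction energy that comes to -21.0 kcal/mol in electronic energy between the minima at the two ends of the path at B3LYP-D3(BJ)/def2-SVP in the gas phase. The step shows a reaction energy that comes to -21.5 kcal/mol in electronic energy between the minima at the two ends of the path at ωB97M-V/def2-TZVP//B3LYP-D3(BJ)/def2-SVP in the gas phase.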